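The forecaster saw the structures, the bonds that change, the level, the medium and the question asked, and it saw no number of the calculation. The step as drawn is `CO[c:2]1[cH:4][cH:5]o[cH:3]1.Fc1cc(F)cc([CH:9]=[O:7])c1>>CO[C:2]1=[CH:4][C@H:5]2O[C@@H:3]1[O:7][C@@H:9]2c1cc(F)cc(F)c1`. The step drawn here, read from left to right, is a hetero-Diels-Alder reaction of a diene with a heterodienophile. Partner A is `CO[c:2]1[cH:4][cH:5]o[cH:3]1`, which bears C2, C3, C4 and C5, and partner B is `[O:7]=[CH:9]c1cc(F)cc(F)c1`, which bears O7 and C9.

In partner A, C2 carries the methoxy group and is bonded to C3 and C4. C3 and C5 are the two ring carbons bound to the ring oxygen, and C4 joins C2 to C5. In partner B, C9 is the carbonyl carbon, O7 is the carbonyl oxygen, and C9 bears the difluorophenyl ring. Two bonds form, C5-C9 and C3-O7, and they close a ring of six atoms through C5, C9, O7, C3, C2 and C4. C9-O7, C2-C3 and C5-C4 drop to single bonds, and C4-C2 rises to a double bond. The path studied is exo.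

The forecaster reasoned that the ring oxygen and the methoxy group would make partner A electron-rich. It reasoned that the methoxy group on C2 would enrich C3 and that the ring oxygen would enrich C5. The two fluorine atoms were expected to sharpen C9 as the electrophilic end. The forecaster concluded that C5 would attack C9 and that C5-C9 would be the shorter contact at the transition state. C3-O7 should be a longer and less developed contact. Partner A was expected to be a reluctant diene because cycloaddition would sacrifice the stabilization of its ring. The unactivated carbonyl group of partner B should also be sluggish. The forecaster reasoned that the methoxy group and the fluorinated aryl ring would lower the barrier somewhat. The forecaster reasoned that the transition state would be central because the product would gain only modest stabilization and C5-C9 would be well formed while C3-O7 would not.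

The calculation locates a saddle point with a single imaginary frequency of 537i cm-1, and along the path the bonds change in one stage. The optimised structure has C5-C9 measuring 1.89 Å at the transition state. The forecast of 2.00 Å for C5-C9 proved 0.11 Å too long, which counts as a hit. The carbon-oxygen contact of the new ring comes out with C3-O7 measuring 1.96 Å. On this contact, the forecast of 2.50 Å for C3-O7 proved 0.54 Å too long. The finished bonds appear as C5-C9 measuring 1.58 Å at the product end of the path and C3-O7 measuring 1.45 Å. In the motion across the saddle point, C5-C9 makes up 58% of the stretching of the two forming bonds in the imaginary mode, and C3-O7 makes up 42% of the stretching of the two forming bonds in the imaginary mode.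

How far the bonding has gone needs a measure of its own, and charges are IAO charges and bond orders are Wiberg bond orders in the IAO basis, at B3LYP-D3(BJ)/def2-SVP. The two new contacts show a bond order of 0.58 for C5-C9 at the transition state and a bond order of 0.41 for C3-O7. Within the frame of partner A the computed structure has a bond order of 1.53 for C4-C2, a bond order of 1.19 for C5-C4 and a bond order of 1.16 for C2-C3. The carbonyl group of partner B stands at a bond order of 1.31 for C9-O7. Measured against both ends of the path, C5-C9 has made 63% of its change in bond order, and C3-O7 has made 45% of its change in bond order. On average the two forming bonds stand at 54% of their change in bond order, and the structure has a synchronicity of 0.83 at the transition state. On the position of the transition state along the path, the blind forecast that the transition state would be central holds: the transition state is central.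

The next question concerns the electrons that pass between the molecules. Partner A has given up 0.34 e of charge at the transition state, and partner B has taken up 0.34 e of charge at the transition state. Atom by atom, the comparison runs from C3 with a charge of -0.08 e at the reactant end of the path to C3 with a charge of 0.14 e at the transition state. The partner atom of that contact goes from O7 with a charge of -0.40 e at the reactant end of the path to O7 with a charge of -0.49 e at the transition state. The other contact has C5 with a charge of 0.03 e at the reactant end of the path and C5 with a charge of 0.05 e at the transition state on one side. Its carbonyl end goes from C9 with a charge of 0.26 e at the reactant end of the path to C9 with a charge of 0.11 e at the transition state.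

From here on, energies are given in electronic energy at ωB97M-V/def2-TZVP//B3LYP-D3(BJ)/def2-SVP in the gas phase and a barrier is counted from the separated molecules, unless something else is named. The frontier orbitals of the first molecule are the HOMO of partner A at -5.9 eV at B3LYP-D3(BJ)/def2-SVP and the LUMO of partner A at 0.4 eV at B3LYP-D3(BJ)/def2-SVP. Those of the second are the HOMO of partner B at -7.5 eV at B3LYP-D3(BJ)/def2-SVP and the LUMO of partner B at -2.4 eV at B3LYP-D3(BJ)/def2-SVP. Pairing them across the two molecules, the gap from the HOMO of partner B to the LUMO of partner A at B3LYP-D3(BJ)/def2-SVP, 7.8 eV, is larger than the gap from the HOMO of partner A to the LUMO of partner B at B3LYP-D3(BJ)/def2-SVP, 3.6 eV.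

Reaching the geometry of the saddle point has its price for each molecule: the electronic distortion energy of partner A at B3LYP-D3(BJ)/def2-SVP in the gas phase, 30.8 kcal/mol, is larger than that of partner B, 19.5 kcal/mol. Opposite this price stands an electronic interaction energy of -27.3 kcal/mol between the two distorted partners at the transition state at B3LYP-D3(BJ)/def2-SVP in the gas phase. The overall step comes to a reaction energy of -2.8 kcal/mol at ωB97M-V/def2-TZVP//B3LYP-D3(BJ)/def2-SVP in the gas phase, in electronic energy, between the separate, relaxed molecules of the two sides. A continuum around the molecules is the next test. The barrier, counted from the separated molecules, moves by 0.5 kcal/mol on the way from the gas phase into the SMD (solvation model based on density) continuum model of acetonitrile, at B3LYP-D3(BJ)/def2-SVP, in electronic energy: the two values count as about the same. The barrier, counted from the separated molecules, moves by 0.0 kcal/mol on the way from the gas phase into the SMD (solvation model based on density) continuum model of toluene, at B3LYP-D3(BJ)/def2-SVP, in electronic energy: the two values count as about the same.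

That leaves the height of the barrier itself. Level after level on the same structures (the saddle point and the minima on both sides, from B3LYP-D3(BJ)/def2-SVP), the barrier in electronic energy above the separated molecules in the gas phase reads 22.9 kcal/mol at B3LYP-D3(BJ)/def2-SVP, 21.5 kcal/mol at B3LYP-D3(BJ)/6-31G(d), 21.6 kcal/mol at M06-2X/6-31G(d), 24.7 kcal/mol at ωB97X-D/6-311+G(d,p) and 23.5 kcal/mol at ωB97M-V/def2-TZVP. The blind forecast of 22.0 kcal/mol for the barrier in electronic energy above the separated molecules at ωB97M-V/def2-TZVP//B3LYP-D3(BJ)/def2-SVP in the gas phase proved 1.5 kcal/mol too low, which counts as a hit.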